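Read the two ends of the chain in `O=[C:6]=[CH:5]/[CH:8]=[CH:9]\[CH:3]=[CH:7]\c1ccoc1>>O=[C:6]1[CH:5]=[CH:8][CH:9]=[CH:3][C@H:7]1c1ccoc1`. C6 is the carbonyl carbon of a ketene group: it carries the oxygen on one side and C5 on the other, and C5 bears one hydrogen. At the other end of the chain stands C7, with one hydrogen and a furan ring, attached through a ring carbon that has no bond to the ring oxygen. Between C5 and C7 lie C8, C9 and C3, each with one hydrogen.

The step drawn here, read from left to right, is a six-electron ring closure of a dienylketene to a cyclohexa-2,4-dienone.

Which bonds change on the way to the ring? C6-C7 forms and closes a six-membered ring of C6, C5, C8, C9, C3 and C7. C5-C8 rises to a double bond, and C9-C3 rises to a double bond. C6-C5 drops to a single bond, C8-C9 drops to a single bond, and C3-C7 drops to a single bond. The oxygen stays on C6 as a carbonyl group, and C7 becomes a saturated ring carbon that holds the furan ring.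

Where do the energies of this closure come from? The saddle point and the minima on both sides were optimised at B3LYP-D3(BJ)/def2-SVP in gas phase, and every other level is a single point on those structures. Two questions stay open: what does each other level do to the barrier, and how high is the barrier at each of them? Barriers are counted from the reactant at its lowest located minimum; unless something else is named they are given in electronic energy, in the gas phase, at B3LYP-D3(BJ)/def2-SVP.

Take the first question, one level at a time. For the first single point, going from B3LYP-D3(BJ)/def2-SVP to B3LYP/6-31G(d)//B3LYP-D3(BJ)/def2-SVP, in electronic energy in the gas phase, raises the barrier, counted from the reactant at its lowest located minimum, by 2.9 kcal/mol. Next in line, going from B3LYP-D3(BJ)/def2-SVP to B3LYP/def2-SVP//B3LYP-D3(BJ)/def2-SVP, in electronic energy in the gas phase, raises the barrier, counted from the reactant at its lowest located minimum, by 3.5 kcal/mol. With the third single point, going from B3LYP-D3(BJ)/def2-SVP to B3LYP-D3(BJ)/6-31G(d)//B3LYP-D3(BJ)/def2-SVP, in electronic energy in the gas phase, moves the barrier, counted from the reactant at its lowest located minimum, by 0.5 kcal/mol, which counts as about the same. For the fourth, going from B3LYP-D3(BJ)/def2-SVP to PBE0-D3(BJ)/def2-TZVP//B3LYP-D3(BJ)/def2-SVP, in electronic energy in the gas phase, moves the barrier, counted from the reactant at its lowest located minimum, by 0.7 kcal/mol, which counts as about the same. At the end of the series, going from B3LYP-D3(BJ)/def2-SVP to ωB97X-D/def2-SVP//B3LYP-D3(BJ)/def2-SVP, in electronic energy in the gas phase, raises the barrier, counted from the reactant at its lowest located minimum, by 1.8 kcal/mol.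

How high is the barrier itself at each level? In the calculation, with the saddle point and the minima on both sides kept as optimised at B3LYP-D3(BJ)/def2-SVP, the barrier in electronic energy above the reactant at its lowest located minimum in the gas phase comes to 11.1 kcal/mol at B3LYP-D3(BJ)/def2-SVP, 14.1 kcal/mol at B3LYP/6-31G(d), 14.6 kcal/mol at B3LYP/def2-SVP, 10.6 kcal/mol at B3LYP-D3(BJ)/6-31G(d), 11.8 kcal/mol at PBE0-D3(BJ)/def2-TZVP and 12.9 kcal/mol at ωB97X-D/def2-SVP.

What energy separates the open chain from the ring at these same levels? The level of the geometry has a reaction energy in electronic energy between the separate, relaxed molecules of the two sides at B3LYP-D3(BJ)/def2-SVP in the gas phase that comes to -17.2 kcal/mol. The first single point has a reaction energy in electronic energy between the separate, relaxed molecules of the two sides at B3LYP/6-31G(d)//B3LYP-D3(BJ)/def2-SVP in the gas phase that comes to -14.9 kcal/mol. Next comes a reaction energy in electronic energy between the separate, relaxed molecules of the two sides at B3LYP/def2-SVP//B3LYP-D3(BJ)/def2-SVP in the gas phase that comes to -13.6 kcal/mol. The third single point has a reaction energy in electronic energy between the separate, relaxed molecules of the two sides at B3LYP-D3(BJ)/6-31G(d)//B3LYP-D3(BJ)/def2-SVP in the gas phase that comes to -18.5 kcal/mol. The fourth has a reaction energy in electronic energy between the separate, relaxed molecules of the two sides at PBE0-D3(BJ)/def2-TZVP//B3LYP-D3(BJ)/def2-SVP in the gas phase that comes to -18.3 kcal/mol. The series closes with a reaction energy in electronic energy between the separate, relaxed molecules of the two sides at ωB97X-D/def2-SVP//B3LYP-D3(BJ)/def2-SVP in the gas phase that comes to -22.2 kcal/mol.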